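Two bonds have to break in `O=C(C(F)(F)F)[C:1]1=[CH:2][C@@H:7](c2ccccc2)[O:5][C:3](=O)[CH2:4]1>>O=[C:3]=[O:5].O=C(C(F)(F)F)[C:1](=[CH2:4])/[CH:2]=[CH:7]\c1ccccc1`: C4-C3 and C7-O5. No pair of atoms that stand apart in the starting material ends up bonded, so the step has two cuts to make, and the remaining changes are shifts of bond order along bonds that already exist.

Take the starting material, `O=[C:3]1[CH2:4][C:1](C(=O)C(F)(F)F)=[CH:2][C@@H:7](c2ccccc2)[O:5]1`, and go round its six-membered lactone ring. C3 is the lactone carbonyl carbon. O5 is the ring oxygen attached to it. C7 carries O5, the phenyl group and one hydrogen. C2 is an alkene carbon with one hydrogen. C1 is the other alkene carbon and bears the trifluoroacetyl group. C4 is the methylene carbon between C1 and C3.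

Cutting C4-C3 takes the carbonyl carbon away from the methylene carbon. Cutting C7-O5 takes the ring oxygen away from the benzylic carbon. What leaves is C3 with its two oxygens, `O=[C:3]=[O:5]`, which is carbon dioxide, and O5-C3 rises to a double bond. What remains is a chain of four carbons: C4, C1, C2 and C7. In that chain C4-C1 rises to a double bond, C2-C7 rises to a double bond and C1-C2 drops to a single bond.

The chain is the diene `[CH2:4]=[C:1](/[CH:2]=[CH:7]\c1ccccc1)C(=O)C(F)(F)F`, with a methylene end at C4, the trifluoroacetyl group still on C1 and the phenyl group still on C7. As drawn, C1 and the phenyl group stand cis across C2-C7. C7 is a stereocentre in the lactone and an alkene carbon in the diene. Every hydrogen stays on its carbon: C4 keeps two, and C2 and C7 keep one each. One molecule goes in and two come out, all in the same step.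

Energies are electronic, at B3LYP-D3(BJ)/def2-SVP; the barrier is counted from the minimum at the reactant end of the path; each number in a solvent rests on single points at the gas-phase geometries and is set against the gas phase; 0.5 kcal/mol or less counts as about the same.

The calculation gives this step a barrier of 41.8 kcal/mol in the gas phase.

The ketone carbonyl group on C1 and the phenyl ring on C7 are drawn the same on both sides of the reaction.

The conductor-like model lowers the barrier by 1.9 kcal/mol in acetonitrile and lowers it by 0.9 kcal/mol in toluene.

SMD lowers the barrier by 1.1 kcal/mol in acetonitrile and lowers it by 0.3 kcal/mol in toluene: the second counts as about the same as in the gas phase.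

Between the conductor-like model and SMD the barrier differs most for acetonitrile: by 0.8 kcal/mol, SMD's being the higher.

Charges are IAO charges.

The labelled atoms are the six ring atoms of the lactone as drawn, C1, C2, C3, C4, O5 and C7, and the bonds that change at them are C4-C3, C7-O5, O5-C3, C4-C1, C2-C7 and C1-C2.

Signs aside, the labelled atoms bear 0.11 e more charge at the transition state than at the reactant end of the path.

In every 100 steps computed alike whose labelled atoms bear over 0.10 e more charge, signs aside, at the transition state, acetonitrile in the conductor-like model lowers the barrier in 64, raises it in 16 and leaves it about the same in 20: this step belongs to the 64 with the lower barrier; in SMD acetonitrile lowers this step's barrier. On the same geometries the more reliable ωB97M-V/def2-TZVP gives this step a gas-phase barrier of 50.5 kcal/mol.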